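Two bonds have to be made and broken in `CO[C:4](=[CH2:7])[CH2:2][O:5][C:1](SC)=[S:6]>>CO[C:4]([CH2:7][S:6][C:1](SC)=[O:5])=[CH2:2]`: a new bond S6-C7 forms between the thiocarbonyl sulfur and the terminal alkene carbon, and O5-C2 breaks. The reactant is an O-allylic S-methyl xanthate. Its thiocarbonyl carbon C1 bears the double-bonded sulfur S6, the oxygen O5 and a methylthio group. O5 is joined to the methylene carbon C2, C2 is joined to C4, and C4 carries a methoxy group and a double bond to the methylene carbon C7. The methoxy group stands on the middle carbon of the allyl unit, next to both C2 and C7, and each of these two end carbons bears two hydrogens. The reacting atoms C1, S6, C7, C4, C2 and O5 form a ring of six atoms at the transition state, in a boat shape. In the same step, C1-O5 rises to a double bond, S6-C1 drops to a single bond, C2-C4 rises to a double bond and C4-C7 drops to a single bond. The product is a dithiocarbonate with a carbonyl group at C1, and its new terminal alkene carbon is C2. For this reaction's class there is a card (the numbers of one class's reactions, counted together), made from 40 reactions that we computed ourselves; as drawn, each is a [3,3] rearrangement of an O-allylic thiono compound to the S-allylic thiolo compound, drawn as one step; these reactions all start from an O-allylic S-methyl xanthate, N,N-dimethylthionocarbamate, O-methyl thionocarbonate or thionoester, and bear on the allyl part no group, one group on the middle carbon, or two methyl groups on the carbon that bears oxygen or the far end carbon; for each the path counted is the one that passes through a boat-shaped saddle point. The setting: electronic energy, ωB97M-V/def2-TZVP//B3LYP-D3(BJ)/def2-SVP, the gas phase; a barrier is measured from the minimum at the reactant end of the path. The card's barriers: median 31.5 kcal/mol; eight in ten from 26.7 kcal/mol to 34.3 kcal/mol. Estimating each member by the median of all the others gives a mean absolute error of 2.1 kcal/mol, and 65% of the members come out within two kcal/mol. For this reaction the estimate, the median of the other members, is 31.5 kcal/mol. This reaction's own calculation finds a barrier of 32.9 kcal/mol. That lies inside the span of the card's middle eight tenths. At 1.4 kcal/mol too low, the estimate's miss is smaller than the card's mean error of 2.1 kcal/mol. At the saddle point, for S6-C7 eight of ten of the card's reactions have 2.43 Å to 2.67 Å, the card estimates 2.58 Å, and the calculation gives 2.65 Å; for O5-C2 eight of ten of the card's reactions have 1.83 Å to 1.94 Å, the card estimates 1.90 Å, and the calculation gives 1.95 Å.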